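Which bonds change in the step drawn here, and how high is its barrier? In the step `C[N+:1]([B-:9](F)(F)[CH2:7][C:2](c1ccccc1F)=[CH2:5])=[CH2:8]>>C[N:1]([B:9](F)F)[CH2:8][CH2:5][C:2](c1ccccc1F)=[CH2:7]`, the left-hand side shows the groups at the reacting atoms: N1 bears a methyl group, and B9 bears two fluorines. As drawn, from left to right, this step is a transfer of the allyl group from boron to the imine carbon within the adduct of an allylborane with an imine, over a ring of six, giving an aminoborane.

The reactant `[CH2:5]=[C:2]([CH2:7][B-:9](F)(F)[N+:1](=[CH2:8])C)c1ccccc1F` is a single molecule with a bond between N1 and B9. N1 also carries a double bond to C8, a methylene end, and has a formal positive charge, while B9 has a formal negative charge. The fourth bond at B9 goes to C7, a methylene carbon joined to C2. C2 bears a phenyl group with a fluorine ortho to the bond to C2, and it has a double bond to C5, the other methylene end.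

C5-C8 forms between the two methylene ends. C7-B9 breaks. C5-C2 drops to a single bond, C2-C7 rises to a double bond, and N1-C8 drops to a single bond. What is new in the product `[CH2:7]=[C:2]([CH2:5][CH2:8][N:1](C)[B:9](F)F)c1ccccc1F` is the C5-C8 bond, which links N1 through C8 and C5 to C2, and the methylene end C7 on C2. B9 now bears two fluorines and N1, and neither atom has a formal charge.

Electronic energies in the gas phase, barriers from the reactant at its lowest located minimum; both levels on geometries from B3LYP-D3(BJ)/def2-SVP. 8.2 kcal/mol at M06-2X/def2-TZVP, 9.4 kcal/mol at ωB97M-V/def2-TZVP: this step's barrier moves by +1.2 kcal/mol between the two. In its class, 192 steps computed alike, the same change comes to +0.9 kcal/mol in the median and to between +0.5 kcal/mol and +1.2 kcal/mol in eight of ten: this step lies at the upper edge of that span. The barrier at ωB97M-V/def2-TZVP of a next step computed alike is estimated by its barrier at M06-2X/def2-TZVP with the class's median added, give or take 0.4 kcal/mol: the sum lay that near in eight of ten or more of the steps counted. Left as they are, this step's two barriers are 1.2 kcal/mol apart; with the median added the sum reads 9.1 kcal/mol and misses by 0.3 kcal/mol: within the allowance. This step belongs to the 192 steps counted.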